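Which bonds change in the step `Fc1c(F)c(F)c([N:4]=[N+:5]=[N-:6])c(F)c1F.CO[C:8](C)=[CH2:7]>>CO[C@:8]1(C)[N:6]=[N:5][N:4](c2c(F)c(F)c(F)c(F)c2F)[CH2:7]1`, where on the path does its transition state lie, and how high is its barrier?

The bonds change in a ring of five atoms: N4, N5, N6, C8 and C7. As drawn, from left to right, this step is a 1,3-dipolar cycloaddition of an azide to an alkene. Partner A is `[N-:6]=[N+:5]=[N:4]c1c(F)c(F)c(F)c(F)c1F`, which bears N4, N5 and N6, and partner B is `[CH2:7]=[C:8](C)OC`, which bears C7 and C8. N4 carries a benzene ring with five fluorine atoms, C8 carries a methoxy group and a methyl group, and C7 is a methylene end. Two bonds form: N4-C7 joins the nitrogen bearing the aryl ring to the methylene end, and N6-C8 joins the terminal nitrogen to the carbon bearing the methoxy group. In the drawing the three nitrogens stay in a chain and the two carbons stay joined, so no atom leaves the ring. C7-C8 drops to a single bond, and N4-N5 drops to a single bond.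

Three questions are open. Which pairing of frontier orbitals lies closest? How does the charge on the reacting atoms differ between the start and the saddle point? And how evenly do the two new bonds close?

On the orbitals, the gap from the HOMO of partner A to the LUMO of partner B at B3LYP-D3(BJ)/def2-SVP, 8.0 eV, is larger than the gap from the HOMO of partner B to the LUMO of partner A at B3LYP-D3(BJ)/def2-SVP, 4.4 eV. For what comes next, by bond order is meant the Wiberg bond order in the IAO basis, by charge the IAO charge, at B3LYP-D3(BJ)/def2-SVP. The methylene end carries -0.42 e on C7 at the reactant end of the path and then -0.29 e on C7 at the transition state, while the nitrogen bearing the aryl ring carries -0.25 e on N4 at the reactant end of the path and then -0.18 e on N4 at the transition state.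

The optimised saddle point has N4-C7 at 2.11 Å and N6-C8 at 2.15 Å. The same two bonds finish with N4-C7 at 1.46 Å at the product end of the path and N6-C8 at 1.50 Å. How far have they come in bond order? Here the bond order of N4-C7 at the transition state, 0.35, and that of N6-C8, 0.34, are about the same. On average the two forming bonds stand at 36% of their change in bond order at the transition state, and the structure has a synchronicity of 1.00 at the transition state. The other bonds of the ring stand at N4-N5 with a bond order of 1.32 at the transition state, C7-C8 with a bond order of 1.42 and N6-N5 with a bond order of 2.08.

Where does this point lie between reactants and product? The transition state is early, and the path runs in one stage.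

That leaves the energies. For these, unless the sentence names something else, read every energy as electronic energy at ωB97X-D/def2-TZVP on geometries from B3LYP-D3(BJ)/def2-SVP in the gas phase and every barrier as measured from the separated molecules. The calculation gives a barrier of 25.9 kcal/mol at ωB97X-D/def2-TZVP//B3LYP-D3(BJ)/def2-SVP in the gas phase, in electronic energy, above the separated molecules. The step ends with a -24.7 kcal/mol reaction energy at ωB97X-D/def2-TZVP//B3LYP-D3(BJ)/def2-SVP in the gas phase, in electronic energy, between the separate, relaxed molecules of the two sides.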